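What do the drawn structures show? The diene `[CH2:1]=[CH:2]/[CH:4]=[CH:8]\OC` bears a methoxy group on C8, one end of its four-carbon chain; C1, the other end, is a plain methylene. The alkene `N#C/[CH:3]=[CH:5]/Cl` bears a cyano group on C3 and a chlorine on C5. In the product `CO[C@@H:8]1[CH:4]=[CH:2][CH2:1][C@H:5](Cl)[C@H:3]1C#N` the bonds C1-C5 and C8-C3 are new bonds. The methoxy, cyano and chloro groups then stand on three neighbouring carbons of a six-membered ring.

What would one expect from this? The forecaster reasoned that the methoxy group should push electron density into the diene and that the cyano group should pull it out of the alkene. It thought that joining the methoxy-bearing carbon to the cyano-bearing carbon should suit this pairing. The cis methoxy group was expected to add somewhat to the barrier. For the reaction energy the forecaster reasoned that trading two pi bonds for two sigma bonds should release much energy, trimmed, it thought, by three adjacent substituents and by the methoxy group's lost conjugation.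

How are energies counted in what comes next? A convention is needed: unless something else is named, an energy here is an electronic energy at ωB97M-V/def2-TZVP on geometries from B3LYP-D3(BJ)/def2-SVP in the gas phase, and a barrier is counted from the separated molecules.

How high is the saddle point, an endo ring of six reacting atoms? The calculation gives a barrier of 20.9 kcal/mol in electronic energy above the separated molecules at ωB97M-V/def2-TZVP//B3LYP-D3(BJ)/def2-SVP in the gas phase. The blind forecast of 18.0 kcal/mol for the barrier in electronic energy above the separated molecules at ωB97M-V/def2-TZVP//B3LYP-D3(BJ)/def2-SVP in the gas phase was 2.9 kcal/mol too low. On the energy of the whole step: the blind forecast of -40.0 kcal/mol for the reaction energy in electronic energy between the separate, relaxed molecules of the two sides at ωB97M-V/def2-TZVP//B3LYP-D3(BJ)/def2-SVP in the gas phase was 4.9 kcal/mol too high.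

What do other kinds of energy make of the same saddle point? With vibrations counted in, going from electronic energy to electronic energy with zero-point energy at B3LYP-D3(BJ)/def2-SVP in the gas phase raises the barrier, counted from the separated molecules, by 2.0 kcal/mol. For the enthalpy, going from electronic energy to enthalpy at B3LYP-D3(BJ)/def2-SVP in the gas phase moves the barrier, counted from the separated molecules, by 0.9 kcal/mol, which counts as about the same. The free energy of activation is the difference in free energy between the saddle point and the starting molecules, thermal and entropic terms included, at a chosen standard state. At one atmosphere, going from electronic energy to free energy (harmonic, 1 atm) at B3LYP-D3(BJ)/def2-SVP in the gas phase raises the barrier, counted from the separated molecules, by 16.3 kcal/mol. With the low modes treated after Grimme, the computed value is a barrier of 37.1 kcal/mol in free energy (low modes after Grimme, 1 atm) above the separated molecules at ωB97M-V/def2-TZVP//B3LYP-D3(BJ)/def2-SVP in the gas phase. The molar standard state yields a barrier of 35.4 kcal/mol in free energy (harmonic, 1 M) above the separated molecules at ωB97M-V/def2-TZVP//B3LYP-D3(BJ)/def2-SVP in the gas phase.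

What do other levels say on the same geometries? Side by side, on the geometries optimised at B3LYP-D3(BJ)/def2-SVP, the saddle point's and those of the minima on both sides, the barrier in electronic energy above the separated molecules in the gas phase comes to 13.7 kcal/mol at B3LYP-D3(BJ)/def2-SVP, 25.3 kcal/mol at B3LYP/6-31G(d), 20.2 kcal/mol at M06-2X/def2-TZVP, 22.6 kcal/mol at ωB97X-D/def2-TZVP and 20.9 kcal/mol at ωB97M-V/def2-TZVP.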